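The groups that flank the reacting atoms can be read from the reaction as drawn, `C=C[C:5]#[N+:2][O-:3].C/[N:8]=[CH:9]/CC(F)(F)F>>C=C[C:5]1=[N:2][O:3][C@@H:9](CC(F)(F)F)[N:8]1C`. As drawn, from left to right, this step is a 1,3-dipolar cycloaddition of a nitrile oxide to an imine.

In `C=C[C:5]#[N+:2][O-:3]`, the atoms C5, N2 and O3 form an unbranched chain with a vinyl group on C5. C5 is joined to N2 by a triple bond. N2 carries the formal positive charge, and O3, at the far end of the chain, carries the formal negative charge. In `C/[N:8]=[CH:9]/CC(F)(F)F`, N8 and C9 share the double bond, and neither carries a formal charge. N8 bears a methyl group. C9 bears one hydrogen and a methylene group, and that methylene group carries the trifluoromethyl group, which stands one carbon away from C9.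

Two bonds form, and each joins the two molecules: C5-N8 forms between the carbon of the nitrile oxide and the imine nitrogen, and O3-C9 forms between the oxygen and the imine carbon. C5-N2 drops from a triple to a double bond, and N8-C9 drops to a single bond. N2-O3 is drawn as a single bond on both sides of the reaction. At the saddle point, the reacting atoms C5, N2, O3, C9 and N8 form a ring of five atoms.

New in `C=C[C:5]1=[N:2][O:3][C@@H:9](CC(F)(F)F)[N:8]1C` is a five-membered ring closed by C5-N8 and O3-C9, and the formal charges are gone. C5 now bears N8 beside the vinyl group and keeps a double bond to N2. N8 bears C5, C9 and the methyl group. C9 is a stereocentre bearing O3, N8, hydrogen and the methylene group.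

Both barriers are electronic energies in the gas phase, counted from the separated molecules, on geometries from B3LYP-D3(BJ)/def2-SVP. This step's barrier reads 11.2 kcal/mol at M06-2X/def2-TZVP and 8.8 kcal/mol at ωB97M-V/def2-TZVP, a move by -2.4 kcal/mol. For that change the class's median is -2.7 kcal/mol over 66 steps computed alike; eight of ten lie between -3.3 kcal/mol and -1.7 kcal/mol; this step lies inside that span. A next step of this class computed alike: its barrier at M06-2X/def2-TZVP plus the class's median, give or take 1.0 kcal/mol, is what to expect at ωB97M-V/def2-TZVP: it held in eight of ten or more of these steps. On this step itself 11.2 kcal/mol with the median added gives 8.5 kcal/mol, 0.3 kcal/mol from the 8.8 kcal/mol at ωB97M-V/def2-TZVP: within that allowance; with nothing added the two barriers lie 2.4 kcal/mol apart; this step is itself among the 66 steps counted.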